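The forecaster could see the structures, the bonds that change, the level and the medium. It could see no number of the calculation. I begin from the same place, with the step as drawn: `C1C[N+:1]([O-:6])=[CH:8]C1.c1cncc(C[C:3]#[CH:4])c1>>c1cncc(C[C:3]2=[CH:4][O:6][N:1]3CCC[C@@H:8]32)c1`.

The step drawn here, read from left to right, is a 1,3-dipolar cycloaddition of a nitrone to an alkyne. Partner A is `[O-:6][N+:1]1=[CH:8]CCC1`, which bears N1, O6 and C8, and partner B is `[CH:4]#[C:3]Cc1cccnc1`, which bears C3 and C4.

I read the drawing. C8 is double-bonded to N1, and N1 carries O6. C3 carries the pyridylmethyl group, and C4 is the terminal alkyne carbon. Two bonds form, C8-C3 and O6-C4. A ring of five atoms closes, C8-N1 drops to a single bond, and C3-C4 drops from a triple to a double bond.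

Now the forecaster's line of thought. The forecaster reasoned that the pyridylmethyl group on C3 would neither activate the alkyne nor conjugate with it. It expected an ordinary neutral alkyne. The forecaster judged that contact between the pyrrolidine ring and that group should raise the barrier somewhat. It expected the same contact to lengthen C8-C3 at the transition state. The forecaster thought O6 would be the most nucleophilic site. It reasoned that C4 would carry the larger empty-orbital lobe, so O6-C4 should be slightly ahead. It expected both forming bonds to have similar lengths, with C8-C3 a touch longer. It guessed that a neutral alkyne with that mild penalty should add moderately easily. The forecaster pictured a central transition state.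

I turn to the calculation and start at the saddle point, which has a single imaginary frequency of 430i cm-1. The path has a single stage.

I take the carbon-carbon bond. The optimised structure has C8-C3 measuring 2.24 Å at the transition state. The forecast of 2.30 Å for C8-C3 turned out 0.06 Å too long, which counts as a hit.

Then the carbon-oxygen bond. The same structure has O6-C4 measuring 2.03 Å. The forecast of 2.22 Å for O6-C4 turned out 0.19 Å too long.

I note where the path finishes, with C8-C3 measuring 1.51 Å at the product end of the path and O6-C4 measuring 1.35 Å.

Lengths alone are a thin measure, so I bring in a second one. The charges are IAO charges and the bond orders are of Wiberg's kind, in the IAO basis, at B3LYP-D3(BJ)/def2-SVP. The saddle point carries a C8-C3 bond order of 0.33 at the transition state and an O6-C4 bond order of 0.36. The bonds already present in the partners carry a C8-N1 bond order of 1.36, a C3-C4 bond order of 2.47 and an O6-N1 bond order of 1.23. I put the new bonds on a common scale. On average the two forming bonds stand at 32% of their change in bond order. The blind forecast that the transition state would be central does not hold: the transition state is early. At the transition state, C8-C3 and O6-C4 are about equally far along.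

I look at the orbitals of the two partners next. The gap from the HOMO of partner A to the LUMO of partner B at B3LYP-D3(BJ)/def2-SVP, 4.8 eV, is smaller than the gap from the HOMO of partner B to the LUMO of partner A at B3LYP-D3(BJ)/def2-SVP, 6.4 eV. I check the flow of charge at the saddle point as well. Partner A has given up 0.07 e of charge at the transition state, and partner B has taken up 0.07 e of charge at the transition state.

Now the energies. Unless something else is named, barriers are counted from the separated molecules and given in electronic energy, in the gas phase, at ωB97M-V/def2-TZVP//B3LYP-D3(BJ)/def2-SVP. The whole step comes to a -50.2 kcal/mol reaction energy in electronic energy between the separate, relaxed molecules of the two sides at ωB97M-V/def2-TZVP//B3LYP-D3(BJ)/def2-SVP in the gas phase.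

I split the climb into what each partner pays and what the pair gets back. The 13.8 kcal/mol of electronic energy to distort partner A, the 12.5 kcal/mol of electronic energy to distort partner B and the electronic interaction energy of -19.6 kcal/mol between them add up to the barrier of 6.7 kcal/mol in electronic energy above the separated molecules at B3LYP-D3(BJ)/def2-SVP in the gas phase. The electronic distortion energy of partner B at B3LYP-D3(BJ)/def2-SVP in the gas phase, 12.5 kcal/mol, is smaller than that of partner A, 13.8 kcal/mol.

One figure remains. The climb itself comes out as a 12.1 kcal/mol barrier in electronic energy above the separated molecules at ωB97M-V/def2-TZVP//B3LYP-D3(BJ)/def2-SVP in the gas phase. The blind forecast of 17.0 kcal/mol for the barrier in electronic energy above the separated molecules at ωB97M-V/def2-TZVP//B3LYP-D3(BJ)/def2-SVP in the gas phase turned out 4.9 kcal/mol too high.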